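`C[N:8](O[CH:7]=[CH2:9])[CH:5]=O>>C[N:8]1O[C@H:7]1[CH2:9][CH:5]=O`

Sorted by what happens to the bonds, this step stands with steps that start from one molecule, from two public data sets, recomputed at one level, in which likewise a carbon-carbon bond forms, a carbon-nitrogen bond forms, a carbon-nitrogen bond breaks and a carbon-carbon double bond becomes a single bond. The sorting looks at the changing bonds and at which of them share an atom, at nothing beyond in the molecule; the members hold up to 10 non-hydrogen atoms.

C5-C9 and N8-C7 have to be made, N8-C5 has to be broken, and C7-C9 drops to a single bond. The reactant is an open chain with no ring. N8 is an amide nitrogen with three neighbours: a methyl group, the formyl carbon C5 and an oxygen atom. That oxygen links N8 to a vinyl group through C7. C7 is the vinyl carbon that bears the oxygen and one hydrogen, and C9 is the methylene end of the vinyl group, with two hydrogens. C5 bears one hydrogen and a double bond to its own oxygen. At the saddle point, C5, C9, C7 and N8 form a ring of four atoms. The product holds a three-membered ring of N8, C7 and the oxygen atom. In it, N8 bears the methyl group, and C7 bears one hydrogen and C9, with a stereocentre drawn at C7. C9 is now a methylene group between C7 and C5, and C5 is the carbon of an aldehyde group.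

In this class one molecule passes through the saddle point; its barriers here are measured from the minimum at the reactant end of the path, at B3LYP-D3(BJ)/def2-SVP, gas phase, on that level's own geometries and harmonic frequencies. No vibration is ever at rest; what all of them keep at absolute zero is the zero-point energy, and its change enters the barrier. This step's barrier is 73.3 kcal/mol in electronic energy and 71.5 kcal/mol with zero-point energy: a correction of -1.8 kcal/mol. -2.0 kcal/mol is the median correction over 180 of the class's steps, and -3.8 kcal/mol to -1.2 kcal/mol holds four in five of them; the step told here lies inside that range. On a further step of the class take 2.0 kcal/mol off the electronic barrier and keep a margin of 1.8 kcal/mol: that held in at least four of five counted steps. 73.3 kcal/mol less 2.0 kcal/mol leaves 71.3 kcal/mol; computed: 71.5 kcal/mol; the gap, 0.2 kcal/mol, lies inside the margin.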